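What happens to the bonds in `COC(=O)[C@H:4]1[CH2:8][C:9](=O)[N:3]1C>>COC(=O)[CH:4]=[CH2:8].C[N:3]=[C:9]=O`, and what barrier does this step carry?

Two bonds have to break, C8-C9 and C4-N3, and both belong to the ring of the reactant. As drawn, from left to right, this step is a [2+2] cycloreversion of a beta-lactam to an alkene and an isocyanate. The reactant, `COC(=O)[C@H:4]1[CH2:8][C:9](=O)[N:3]1C`, has a four-membered ring that runs through N3, C4, C8 and C9 in that order. N3 carries a methyl group. C4 carries one hydrogen and the methyl ester group, and it is the stereocentre of the molecule. C8 is a methylene carbon between C4 and C9. C9 is the carbonyl carbon of the ring, with its oxygen outside the ring. Cutting the two bonds leaves C4 and C8 in one molecule and N3 and C9 in the other. One is methyl acrylate, `[CH2:8]=[CH:4]C(=O)OC`: C8-C4 rises to a double bond, and C8 is now a terminal methylene end. The other is methyl isocyanate, `C[N:3]=[C:9]=O`: N3-C9 rises to a double bond, and C9 now bears two double bonds, one to N3 and one to oxygen.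

The geometries come from B3LYP-D3(BJ)/def2-SVP; the barriers, electronic energies in the gas phase, count from the reactant at its lowest located minimum. From B3LYP/def2-SVP to B3LYP-D3(BJ)/def2-SVP this step's barrier goes from 57.0 kcal/mol to 56.8 kcal/mol: by -0.2 kcal/mol. In its class, 43 steps computed alike, the same change comes to 0.0 kcal/mol in the median and to between -0.4 kcal/mol and +0.3 kcal/mol in eight of ten: this step lies inside that span. A small median move, 0.0 kcal/mol: the allowance is what to mind; take the barrier at B3LYP/def2-SVP of a next step computed alike and add the median of its class; the barrier at B3LYP-D3(BJ)/def2-SVP should lie within 0.4 kcal/mol of that: the sum lay that near in eight of ten or more of the steps counted. This step's own barriers, 57.0 kcal/mol at B3LYP/def2-SVP and 56.8 kcal/mol at B3LYP-D3(BJ)/def2-SVP, differ by 0.2 kcal/mol; once the median is added the distance is 0.2 kcal/mol (the sum: 57.0 kcal/mol): within the allowance. This step belongs to the 43 steps counted.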